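What has to happen to get from the two molecules in `Cl[C:7]#[CH:3].C[S:2][OH:8]>>C[S@@:2](/[CH:3]=[CH:7]/Cl)=[O:8]` to the product, and how high is the barrier?

Two bonds have to be made, C7-H8 and C3-S2, and one has to be broken, O8-H8. As drawn, from left to right, this step is a syn addition of a sulfenic acid to an alkyne over five centres, giving the vinyl sulfoxide. The alkyne is a short one: its two carbons, C7 and C3, share a triple bond, C7 bears a chlorine and C3 bears a hydrogen. The sulfenic acid has a methyl group on S2, a single bond from S2 to oxygen O8, and H8 on O8. The two reacting ends of the acid go to different alkyne carbons: S2 to C3, and H8 to C7. In the vinyl sulfoxide, S2 bears the methyl group, C3 and an oxygen drawn with a double bond, while C7 bears the chlorine and the former H8. C7-C3 drops to a double bond, with S2 and the chlorine trans across it as drawn.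

Measured from the separated molecules, the two barriers share one level, B3LYP-D3(BJ)/def2-SVP, which also gave geometries and harmonic frequencies; each gas counts as ideal, 1 atm, 298.15 K; in this class two molecules meet at the saddle point. Three terms lead from the electronic barrier to the free energy of activation: zero-point energy, thermal enthalpy, and minus the temperature times the entropy, each as a change. The correction of +10.1 kcal/mol carries this step's electronic barrier, 8.0 kcal/mol, to the barrier in free energy, 18.1 kcal/mol. Two molecules become one unit at the saddle point, so free motion turns into vibration: the entropy term alone comes to +11.6 kcal/mol. 338 steps counted for the class: a median correction of +10.7 kcal/mol, four in five between +9.4 kcal/mol and +12.2 kcal/mol; this step's correction lies inside that range. For a further step of the class: its electronic barrier plus 10.7 kcal/mol, margin 1.5 kcal/mol: enough in at least four of five counted steps. This step's own sum, 18.7 kcal/mol, misses the computed 18.1 kcal/mol by 0.6 kcal/mol: inside the margin.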